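`O=C1CC[N+:8](=[CH2:7])[N-:6]1.C1CC1[CH:4]=[CH2:5]>>O=C1CC[N:8]2[CH2:7][C@H:4](C3CC3)[CH2:5][N:6]12`

`O=C1CC[N+:8](=[CH2:7])[N-:6]1.C=CC[CH:4]=[CH2:5]>>C=CC[C@H:4]1[CH2:7][N:8]2CCC(=O)[N:6]2[CH2:5]1`

The two reactions shown share their class: either one, taken from left to right as drawn, is a 1,3-dipolar cycloaddition of an azomethine imine to an alkene.

A single group separates the two reactions: C4 bears a cyclopropyl group in the cyclopropyl member and an allyl group in the allyl member. The left-hand side of each member holds two molecules. One, the same in both, is a five-membered ring with a carbonyl group, in which N8 carries a positive formal charge and is double-bonded to the methylene carbon C7, while the neighbouring N6 carries a negative formal charge. The other is an alkene whose double bond joins C4 to the methylene end C5. The right-hand side of each member holds one molecule with no formal charges. Its skeleton consists of two five-membered rings that share a nitrogen-nitrogen bond. The new bonds are C7-C4 and N6-C5. C7-N8 drops to a single bond, and C4-C5 drops to a single bond. On both sides the changed group sits on C4, an atom whose bonds change; on the right-hand side C4 is a ring atom bonded to C7 and C5, and the group lies outside the ring. The cyclopropyl group is joined to C4 through a carbon of its three-membered ring, the allyl group through its methylene carbon, with one atom between C4 and the allyl double bond.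

One definition serves both members: right-hand side less left-hand side, taken between the separate, relaxed molecules of the two sides; the level B3LYP-D3(BJ)/def2-SVP and the gas phase are common to the four reaction energies; reactants and products keep the structures optimised at B3LYP-D3(BJ)/def2-SVP, where their harmonic frequencies are computed as well; lower means further towards the negative; at 1.0 kcal/mol or less apart, two reaction energies are too close to call; free energy is meant at 298.15 K, with each molecule as an ideal gas at 1 atm; where two molecules become one, the free motion of two is traded for vibration in one, and the entropy so lost puts the reaction energy in free energy above the electronic one. The reaction energies in electronic energy are -41.8 kcal/mol (the cyclopropyl member) and -43.6 kcal/mol (the allyl member); the allyl member's reaction energy is the lower of the two, by 1.8 kcal/mol. In free energy, -23.1 kcal/mol is computed as the reaction energy of the cyclopropyl member, -25.1 kcal/mol as that of the allyl member: a difference of 2.0 kcal/mol, and the allyl member lies lower. Subtracting the cyclopropyl member's reaction energy from the allyl member's gives the energy of a formal exchange: the allyl member's reaction forwards, the cyclopropyl member's backwards. From electronic energy to free energy, +18.7 kcal/mol is the shift of the cyclopropyl member's reaction energy and +18.5 kcal/mol that of the allyl member's; the difference reads -1.8 kcal/mol in electronic energy and -2.0 kcal/mol in free energy and so changes by 0.2 kcal/mol. Within the class (288 counted pairs from 303 reactions), by size, reaction energies shift by 18.9 kcal/mol in the median and differences change by 0.5 kcal/mol; eight in ten differences change by no more than 0.9 kcal/mol; of 200 pairs with a lower member in electronic energy, that member is still the lower in free energy in 175, the other one in none, and the call is too close in 25; this pair was itself counted for the class. For a pair of the class that was not counted, the difference in electronic energy serves as the estimate in free energy, to within 0.9 kcal/mol eight times out of ten; the lower member stays the lower in 175 of 200 pairs that can be ranked; for a single reaction energy the median shift is 18.9 kcal/mol: at least twice a difference's 0.5 kcal/mol; agreement between the two settings is counted; the accuracy of the harmonic treatment is a separate matter. Held against that rule, this pair's difference changes by 0.2 kcal/mol, within the rule's 0.9 kcal/mol; and the allyl member keeps the lower reaction energy from electronic energy to free energy.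

How often such an estimate holds was counted on some computed cases of the class; for further cases it may hold less often.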